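In `[N-:4]=[N+:8]=[O:9].C/[CH:2]=[CH:6]/CC#N>>C[C@H:2]1[N:4]=[N:8][O:9][C@@H:6]1CC#N`, the two alkene carbons each carry one hydrogen and one carbon substituent: C2 a methyl group, C6 a methylene group that bears the cyano group. The step drawn here, read from left to right, is a 1,3-dipolar cycloaddition of nitrous oxide to an alkene. The alkene is drawn trans, with the methyl group and the methylene group on opposite sides of C6-C2. Nitrous oxide is drawn as the chain N4, N8, O9: N4 is the terminal nitrogen with a formal negative charge, N8 the central nitrogen with a formal positive charge, and O9 the terminal oxygen. O9-C6 forms at one end of the chain and N4-C2 forms at the other. C6-C2 drops to a single bond, and O9-N8 drops to a single bond. The product is a ring of five atoms, joined in the sequence C2, N4, N8, O9, C6, with no formal charge and with C2 and C6 drawn as stereocentres. Every structure stays as optimised in the gas phase; a solvent model changes the energy alone; every barrier is taken from the separated molecules; the barriers told here are electronic energies, all at B3LYP-D3(BJ)/def2-SVP. This step's barrier is 24.7 kcal/mol in a conductor-like polarizable continuum model of acetonitrile and 23.3 kcal/mol in the SMD (solvation model based on density) continuum model of acetonitrile: a change of -1.4 kcal/mol. With 284 steps of this class counted, the median shift of the barrier is -1.5 kcal/mol; eight of ten lie between -1.9 kcal/mol and -1.2 kcal/mol; this step is one of the counted; it lies within that span. As for a further step of this class, the estimate of the barrier in the SMD model of acetonitrile is the value in the conductor-like model of acetonitrile less 1.5 kcal/mol, plus or minus 0.4 kcal/mol (so far does the span reach from its median); the margin is as wide as the shift scatters in the class and says nothing of a model's accuracy. Taking this step as the case, 24.7 kcal/mol less 1.5 kcal/mol is 23.2 kcal/mol; computed in the SMD model of acetonitrile, the barrier is 23.3 kcal/mol, a distance of 0.1 kcal/mol, inside the margin; had nothing been taken off, 1.4 kcal/mol would lie between the two.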